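The reactant `C[C:1]#[N+:5][N-:7][C:6](c1cc(F)cc(F)c1)=[C:2](C)[CH3:3]` carries a methyl group on C1, a difluorophenyl group on C6 and two methyl groups on C2, one of which is C3, the carbon that bears H3; the product is `C/[CH:1]=[N:5]/[N:7]=[C:6](/c1cc(F)cc(F)c1)[C:2](C)=[CH2:3]`. The step drawn here, read from left to right, is a [1,6] shift of hydrogen from a methyl group, cis to the dipole on the far carbon of the vinyl group, to the nitrile carbon of an N-vinyl nitrile imine, giving an azine. This shift is one of two rival steps of this nitrile imine, and this calculation does not show it to beat the other, ring closure to a 4H-pyrazole. In the reactant, C1 is triply bonded to N5, which bears the formal positive charge, while N7 bears the formal negative charge. C1 holds no hydrogen on this side. The two fluorine atoms of the aromatic ring stand meta to its point of attachment at C6. Reactant and product are isomers, and H3 is the one hydrogen that changes its carbon. H3-C1 is the new bond, and H3-C3 is the bond that is lost. Both atoms that share H3 in the two structures are carbon atoms, and C1 in the product is an imine-type carbon bearing the former H3 and its methyl group. C3 retains two hydrogens and is a methylene end in the product. C3-C2 rises to a double bond, and C2-C6 drops to a single bond. C6-N7 rises to a double bond. N5-C1, a triple bond in the reactant, is a double bond in the product. The product carries no formal charges, and its two carbon-nitrogen double bonds flank the nitrogen-nitrogen bond of the azine. Both reaction energies are differences between the reactant and the product, each at its lowest located minimum, product side less reactant side; the class is one in which one molecule becomes another; the geometries, the harmonic frequencies and the energies all come from one level, B3LYP-D3(BJ)/def2-SVP in the gas phase; for the free energies every species is an ideal gas at 1 atm and 298.15 K; the entropy term is minus the temperature times the change of entropy, product side less reactant side, a plus sign for entropy lost. This step's reaction energy is -21.0 kcal/mol in electronic energy and -19.3 kcal/mol in free energy: a correction of +1.7 kcal/mol. As many molecules come out as went in, so free motion is neither won nor lost to speak of: the entropy term alone comes to +1.6 kcal/mol; the rest of the correction, +0.1 kcal/mol, is zero-point energy and thermal enthalpy. For the 17,607 computed steps of whatever class in which one molecule becomes another, the largest with 26 non-hydrogen atoms, the median correction is +0.1 kcal/mol, four in five from -1.6 kcal/mol to +3.1 kcal/mol; for a step whose class is not counted, that gives the rule by the count of molecules: the electronic reaction energy as it stands, margin 3.0 kcal/mol. In this class by itself 99 steps are counted: a median correction of +1.4 kcal/mol, with four in five from +0.6 kcal/mol to +2.5 kcal/mol; this step lies inside that range. The class's own rule puts the reaction energy in free energy of a further step of the class at its electronic reaction energy plus 1.4 kcal/mol, margin 1.1 kcal/mol, the greatest distance from the median inside that range; at least four in five of the counted steps lie within it; both margins are on the correction between the two kinds of energy, neither on the level's own error; 1.1 kcal/mol on a median correction of 1.4 kcal/mol: more than half: what the class adds for a further step is the direction of the correction more than a number. Worked on this step, the rule by the count of molecules keeps -21.0 kcal/mol; the calculation has -19.3 kcal/mol; the two lie 1.7 kcal/mol apart, inside the count's margin of 3.0 kcal/mol. By the class's rule the estimate is -21.0 kcal/mol plus 1.4 kcal/mol, or -19.6 kcal/mol: a gap of 0.3 kcal/mol to the computed -19.3 kcal/mol, inside that rule's margin of 1.1 kcal/mol; here the class's rule comes nearer.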